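Structures first: `C/[C:9](C1OCCO1)=[S+:1]\[O-:5].FC(F)(F)[C:6]#[CH:3]>>C[C@@:9]1(C2OCCO2)[S:1][O:5][C:6](C(F)(F)F)=[CH:3]1`.

The forecaster thought at once of a five-membered ring closing across the triple bond.

As drawn, from left to right, this step is a 1,3-dipolar cycloaddition of a sulfine (a thiocarbonyl oxide) to an alkyne.

To fix the names, partner A is `C/[C:9](=[S+:1]\[O-:5])C1OCCO1`, which bears S1, O5 and C9, and partner B is `[CH:3]#[C:6]C(F)(F)F`, which bears C3 and C6. I read the drawing before anything else. C9 carries a methyl group and the dioxolane ring. S1 is bonded to C9 and O5. C3 is the terminal alkyne carbon, and C6 carries the trifluoromethyl group. Two bonds must form, C9-C3 and O5-C6. The product ring contains C9, S1, O5, C6 and C3. That is all the drawing gives me.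

Now the forecaster's reasoning, step by step. The forecaster reasoned that C9 would be the nucleophilic end of the dipole, with its methyl and dioxolane groups mildly donating. It expected O5 to be the less reactive end. The forecaster argued that the trifluoromethyl group should make C3 the electrophilic site. It expected the carbon-carbon distance at the transition state to be noticeably shorter than the oxygen-carbon distance. The oxygen should only be beginning its approach to C6.

Next, the climb. The forecaster thought sulfines were sluggish dipoles. It expected the alkyne's less favourable overlap to raise the barrier as well. The trifluoromethyl group should pull the other way by activating the alkyne. The forecaster concluded that these effects should balance in one figure for the barrier.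

Last, the look of the transition state. The forecaster reasoned that two sigma bonds forming at the cost of two pi bonds should make the step exothermic. It expected that to pull the transition state toward the reactant side. The forecaster judged the geometry to be central.

I commit to those items and turn to the calculation. It locates a saddle point with a single imaginary frequency of 446i cm-1. Along the path the bonds change in one stage.

I take the carbon-carbon contact now. The optimised structure has C9-C3 measuring 2.21 Å at the transition state. The forecast of 2.22 Å for C9-C3 was 0.01 Å too long, which counts as a hit. Then comes C9-C3 measuring 1.51 Å at the product end of the path.

On to the oxygen end. The saddle point has O5-C6 measuring 2.12 Å at the transition state. The forecast of 2.50 Å for O5-C6 was 0.38 Å too long. The guess that the carbon-carbon distance would be the shorter of the two at the transition state does not hold. Then comes O5-C6 measuring 1.35 Å at the product end of the path.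

How far have the bonds come? I need the convention here: by bond order is meant the Wiberg bond order in the IAO basis, by charge the IAO charge, at B3LYP-D3(BJ)/def2-SVP. C9-C3 has covered 34% of the way to its product bond order at the transition state, and O5-C6 has covered 27% of the way to its product bond order. On average the two forming bonds stand at 30% of their change in bond order. The three remaining bonds on my list show a bond order of 1.30 for C9-S1, a bond order of 2.48 for C3-C6 and a bond order of 1.16 for S1-O5. The blind forecast that the transition state would be central does not hold: this is an early transition state.

Next, the charge between the partners. Partner A has given up 0.04 e of charge at the transition state, and partner B has taken up 0.04 e of charge at the transition state.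

Now the energies. Here the level is ωB97M-V/def2-TZVP//B3LYP-D3(BJ)/def2-SVP in the gas phase and the energies are given in enthalpy, unless something else is named; a barrier is counted from the complex of the two partners. Bending the partners has a price, and the pull between them pays part of it. The 15.7 kcal/mol of electronic energy to distort partner A, the 8.9 kcal/mol of electronic energy to distort partner B and the electronic interaction energy of -13.9 kcal/mol between them add up to the barrier of 10.7 kcal/mol in electronic energy above the separated molecules at B3LYP-D3(BJ)/def2-SVP in the gas phase. The electronic distortion energy of partner A at B3LYP-D3(BJ)/def2-SVP in the gas phase, 15.7 kcal/mol, is larger than that of partner B, 8.9 kcal/mol.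

I want the whole step before the climb. The calculation puts it at a -50.8 kcal/mol reaction energy in enthalpy between the minima at the two ends of the path at ωB97M-V/def2-TZVP//B3LYP-D3(BJ)/def2-SVP in the gas phase.

One question is left: how high is the climb from the complex? The computed answer is a barrier of 23.2 kcal/mol in enthalpy above the complex of the two partners at ωB97M-V/def2-TZVP//B3LYP-D3(BJ)/def2-SVP in the gas phase. The blind forecast of 18.0 kcal/mol for the barrier in enthalpy above the complex of the two partners at ωB97M-V/def2-TZVP//B3LYP-D3(BJ)/def2-SVP in the gas phase was 5.2 kcal/mol too low.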